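Bonds to make and break, atoms labelled as in `Br[C:9]#[N+:8][O-:7].O=C1CCC[C:6](Cl)=[CH:4]1>>O=C1CCC[C@@:6]2(Cl)[O:7][N:8]=[C:9](Br)[C@@H:4]12`. The step drawn here, read from left to right, is a 1,3-dipolar cycloaddition of a nitrile oxide to an alkene. Two bonds form: C9-C4 and O7-C6. No drawn bond breaks outright. C4-C6 drops to a single bond. C9-N8 is drawn triple in the nitrile oxide and double in the product. O7-N8 is drawn single on both sides of the arrow.

The nitrile oxide is a chain of three atoms, C9, N8 and O7. C9 carries the bromine, N8 a formal plus charge and O7 a formal minus charge. The alkene partner is a chlorinated cyclohexenone, a six-membered carbocycle with a ketone in it, and its double bond is C4-C6. C4 carries a hydrogen and is joined directly to the carbonyl carbon. C6 carries the chlorine and is joined to a ring methylene, and three methylene groups in a row link C6 round to the carbonyl carbon. The pairing as drawn: the carbon end of the nitrile oxide goes to C4, the oxygen end to C6.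

New in the product is a five-membered ring of O7, N8, C9, C4 and C6, fused to the carbocycle along C4-C6. C6 now bears the chlorine, O7, C4 and a ring methylene. C4 bears its hydrogen, C9, C6 and the carbonyl carbon. Both are drawn as stereocentres, and the product carries no formal charges.

Gas phase, electronic energies, barriers from the separated molecules; the geometries come from B3LYP-D3(BJ)/def2-SVP. At B3LYP/def2-SVP this step's barrier is 16.1 kcal/mol, at B3LYP-D3(BJ)/def2-SVP 7.3 kcal/mol: a move by -8.8 kcal/mol. In its class, 1,453 steps computed alike, the same change comes to -7.7 kcal/mol in the median and to between -9.1 kcal/mol and -6.3 kcal/mol in eight of ten: this step lies inside that span. In eight of ten or more of these steps the class's median, added to the barrier at B3LYP/def2-SVP, gave the barrier at B3LYP-D3(BJ)/def2-SVP to within 1.4 kcal/mol: on a next step of the class computed alike allow for that much. This step's own sum, 8.4 kcal/mol, misses its barrier at B3LYP-D3(BJ)/def2-SVP by 1.1 kcal/mol: within the allowance.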